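At the reactant end of the path no bond has started to change yet, and two molecules stand there: the diazo compound `CC[C:4](C)=[N+:7]=[N-:3]` and the alkyne `C[C:6]#[C:2]CO`. Read across to the other end, the whole step is `CC[C:4](C)=[N+:7]=[N-:3].C[C:6]#[C:2]CO>>CC[C@:4]1(C)[N:7]=[N:3][C:6](C)=[C:2]1CO`. The step drawn here, read from left to right, is a 1,3-dipolar cycloaddition of a diazo compound to an alkyne.

Start with the diazo compound. Its chain of three reacting atoms runs C4, N7, N3. C4 is the carbon end, doubly bonded to N7, which carries the formal positive charge. N7 is doubly bonded to N3, the end nitrogen, which carries the formal negative charge. C4 bears no hydrogen: its two other bonds go to a methyl group and an ethyl group.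

The alkyne offers C2 and C6, joined by the triple bond. C6 bears a methyl group. C2 bears a hydroxymethyl group, and the hydroxyl group stands on the carbon next to C2. Neither alkyne carbon carries a hydrogen, and the two ends of the triple bond bear different groups.

Now the bonds. Two new bonds form between the molecules. C4-C2 joins the carbon end of the diazo compound to the alkyne carbon with the hydroxymethyl group, and N3-C6 joins the end nitrogen to the alkyne carbon with the methyl group. No bond breaks outright. C4-N7 drops to a single bond, and C2-C6 drops to a double bond. N7 and N3 are drawn with a double bond on both sides of the arrow, and the formal charges of the diazo group are gone from the product.

The product is `CC[C@:4]1(C)[N:7]=[N:3][C:6](C)=[C:2]1CO`. Its ring has five atoms: C4, N7, N3, C6 and C2. C4 is now a saturated ring carbon with four different neighbours: the methyl group, the ethyl group, N7 and C2. The drawing gives one of its two mirror forms. C6 keeps its methyl group, C2 keeps its hydroxymethyl group, and these two carbons carry the ring's carbon-carbon double bond.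

Between the two ends of the path lies the saddle point, where the reacting atoms form a ring of five atoms.

Counted from the complex of the two partners, the energies are electronic, at B3LYP-D3(BJ)/def2-SVP in the gas phase; how far a bond has come is measured by the share made of its change in Wiberg bond order from end to end of the path. 15.4 kcal/mol is the barrier, -51.7 kcal/mol the reaction energy. At the saddle point C4-C2 measures 2.32 Å (bond order 0.26) and N3-C6 measures 2.30 Å (bond order 0.25). At the saddle point the two forming bonds have come 25% of their way on the mean; its class, 233 steps computed alike, has a median of 27%, with eight of ten from 23% to 30%: this step lies inside that span. These steps split at their median reaction energy, -44.0 kcal/mol: the more downhill half has its saddle points at a median of 25%, the other half at 28%: in this class the bonds have come less far at the saddle points of the more downhill steps; this step is of the more downhill half. Taken class by class, 87 classes computed alike: the classes' saddle points lie at a median of 27% in the third with the most downhill median reaction energies (-107.9 kcal/mol to -31.5 kcal/mol), 39% in the middle third, 51% in the third at the uphill end (-9.5 kcal/mol to +39.7 kcal/mol); this step's class, at -44.0 kcal/mol, belongs to the first third; for related steps textbooks know this direction, the more downhill the earlier the saddle point, as the Hammond postulate. Eight of ten or more of the steps of this step's class keep within 4 points of its median; allow for as much on a next step of the class; less far the more downhill that next step is.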